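`C[N+:1]([CH-:7][C:4](C1CC1)=[CH2:8])=[CH2:3]`

A methyl group sits on N1 and a cyclopropyl group sits on C4, and these are the two substituents on the reacting chain in the step as drawn: `C[N+:1]([CH-:7][C:4](C1CC1)=[CH2:8])=[CH2:3]>>C[N:1]1[CH:7]=[C:4](C2CC2)[CH2:8][CH2:3]1`. The step drawn here, read from left to right, is a 1,5-electrocyclisation of a C-vinyl azomethine ylide.

The reactant `[CH2:8]=[C:4]([CH-:7][N+:1](=[CH2:3])C)C1CC1` is an open molecule, and its reacting part is a chain of five atoms: C3, N1, C7, C4 and C8. N1 carries the formal positive charge and stands between the methyl group, C7 and C3, with a double bond to C3. C3 is a methylene end with two hydrogens. C7, the other chain neighbour of N1, carries one hydrogen and the formal negative charge. C4 is bonded to C7 by a single bond, holds the cyclopropyl group and has no hydrogen. Its double bond runs to C8, the second methylene end of the chain. The two methylene ends, C3 and C8, are the atoms that meet.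

The new bond is C3-C8, which forms between those two ends. In the same step, C7-C4 rises to a double bond, N1-C3 drops to a single bond and C4-C8 drops to a single bond. No bond breaks and no hydrogen moves. The methyl group stays on N1, and the cyclopropyl ring is drawn intact on both sides of the arrow, still attached to C4.

The product `C[N:1]1[CH:7]=[C:4](C2CC2)[CH2:8][CH2:3]1` is a neutral molecule with a new five-membered ring closed by C3-C8. Both formal charges are gone, N1 now bears three single bonds, and C7 and C4 share the ring's double bond.

Counted from the reactant at its lowest located minimum: electronic energies, gas phase, geometries from B3LYP-D3(BJ)/def2-SVP throughout. 9.7 kcal/mol at B3LYP-D3(BJ)/def2-SVP, 10.6 kcal/mol at B3LYP-D3(BJ)/def2-TZVP: this step's barrier moves by +0.9 kcal/mol between the two. Of its class 93 steps are computed alike: for them that move has a median of +0.5 kcal/mol, and eight of ten lie between +0.3 kcal/mol and +1.0 kcal/mol: this step lies inside that span. A small median move, +0.5 kcal/mol: what counts on a next step of this class computed alike is the allowance, 0.5 kcal/mol around the barrier at B3LYP-D3(BJ)/def2-SVP with the median added: it held in eight of ten or more of these steps. This step's own sum, 10.2 kcal/mol, misses its barrier at B3LYP-D3(BJ)/def2-TZVP by 0.4 kcal/mol: within the allowance; without the median added the miss is 0.9 kcal/mol; this step is itself among the 93 steps counted.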